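`C[Se@@:1](=[O:2])[CH2:6]/[CH:5]=[CH:4]/c1ccoc1`

The bond C4-O2 has to form and the bond C6-Se1 has to break in `C[Se@@:1](=[O:2])[CH2:6]/[CH:5]=[CH:4]/c1ccoc1>>C[Se:1][O:2][C@@H:4](c1ccoc1)[CH:5]=[CH2:6]`. As drawn, from left to right, this step is a [2,3]-sigmatropic rearrangement of an allylic sulfoxide or selenoxide (the Mislow-Evans type). The reactant `C[Se@@:1](=[O:2])[CH2:6]/[CH:5]=[CH:4]/c1ccoc1` has a selenium centre, Se1, that carries a methyl group, the doubly bonded oxygen O2 and the methylene carbon C6, and Se1 is drawn as a stereocentre. C6 is joined to C5 by a single bond, and C5 is joined to C4 by a trans double bond. C4 carries one hydrogen and a furan ring, attached through the ring carbon next but one to the ring oxygen. In the product `[CH2:6]=[CH:5][C@@H:4]([O:2][Se:1]C)c1ccoc1`, O2 bridges Se1 and C4, and Se1-O2 drops to a single bond. Se1 now has two partners, the methyl group and O2, and is no stereocentre as drawn. C4-C5 drops to a single bond, and C5-C6 rises to a double bond, which gives a terminal vinyl group on C4. C4 is a stereocentre in the product, with four different partners: hydrogen, O2, the furan ring and C5. One set of geometries, optimised at B3LYP-D3(BJ)/def2-SVP, serves both levels; the comparison is of electronic energies in the gas phase; reaction energies are differences between the reactant and the product, each at its lowest located minimum. For this step the calculation gives a reaction energy of -12.0 kcal/mol at B3LYP-D3(BJ)/def2-SVP and of -10.8 kcal/mol at ωB97M-V/def2-TZVP: the reaction energy shifts by +1.2 kcal/mol. Over 139 counted steps of this class, the same change of level shifts the reaction energy by +8.8 kcal/mol in the median, by +2.1 kcal/mol to +10.7 kcal/mol in eight of ten; this step, one of those counted, lies under that span. For a further step of this class, its reaction energy at B3LYP-D3(BJ)/def2-SVP plus 8.8 kcal/mol stands for the one at ωB97M-V/def2-TZVP, allowing 6.7 kcal/mol, as far as that span reaches from the median; the margin is on the shift between the two levels alone, not on how accurate either level is. This step by the rule: -12.0 kcal/mol plus 8.8 kcal/mol comes to -3.2 kcal/mol; the value computed at ωB97M-V/def2-TZVP is -10.8 kcal/mol; 7.6 kcal/mol apart, outside the margin.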